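What happens along the path of `C/[CH:3]=[CH:5]\N[NH:4][CH:1]=O>>C[CH:3]([CH:1]=O)[CH:5]1N[NH:4]1`, how high is its barrier, and where does its transition state lie?

Two bonds have to be made, C1-C3 and N4-C5, and one has to be broken, N4-C1. In addition, C5-C3 drops to a single bond.

The reactant is an open chain. C3 bears a methyl group and is double-bonded to C5. C5 carries an unlabelled nitrogen, that nitrogen is bonded to N4, and N4 carries C1, the carbon of a formyl group. In the product, C3 has bonds to the methyl carbon, to C1 and to C5, so the formyl group has moved from N4 to C3. N4-C5 closes a ring of three atoms, made up of C5, N4 and the unlabelled nitrogen. The carbon-oxygen double bond at C1 is drawn in both structures, and so is the bond between the two nitrogens.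

Each labelled atom has a part in this: C3 takes up C1 and C5 takes up N4, while C1 and N4 part. At the transition state the reacting atoms form a ring of four atoms, C1, C3, C5 and N4.

Three things stay open. How high does the path climb to reach that ring? Where on the path does the transition state stand? And do C1-C3 and N4-C5 change together or one after the other?

For the numbers that come next, barriers are counted from the minimum at the reactant end of the path; unless something else is named they are given in electronic energy, in the gas phase, at B3LYP-D3(BJ)/def2-SVP. Bond orders are Wiberg bond orders in the IAO basis.

The molecule is followed through three bonds: the two new ones, C1-C3 and N4-C5, and N4-C1, which breaks. 25% into the stretch of the path in which the bonds change, the electronic energy at B3LYP-D3(BJ)/def2-SVP in the gas phase stands at 29.1 kcal/mol above the minimum at the reactant end of the path; C1-C3 is 2.93 Å long (bond order 0.01), N4-C5 is 2.27 Å long (0.02), N4-C1 is 1.45 Å long (0.97).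

Now to the saddle point: where on the path does it lie? The transition state lies at 69% of the stretch of the path in which the bonds change. Judged by how far the bond changes have come, the transition state is central. Its height comes out as a 74.5 kcal/mol barrier in electronic energy above the minimum at the reactant end of the path at B3LYP-D3(BJ)/def2-SVP in the gas phase. Beside it stands a 70.5 kcal/mol barrier in electronic energy above the minimum at the reactant end of the path at ωB97M-V/def2-TZVP//B3LYP-D3(BJ)/def2-SVP in the gas phase.

How does the bond that breaks compare there with one of the new bonds? At the transition state, N4-C1 is less advanced than C1-C3.

The two new bonds remain to be asked about. Along the path C1-C3 and N4-C5 change together. C1-C3 is half changed at 67% of the stretch of the path in which the bonds change, and N4-C5 is half changed at 68% of that stretch.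

Now cross to the product side of the transition state and look at the same three bonds again. 75% into the stretch of the path in which the bonds change, the electronic energy at B3LYP-D3(BJ)/def2-SVP in the gas phase stands at 70.3 kcal/mol above the minimum at the reactant end of the path; C1-C3 is 1.79 Å long (bond order 0.69), N4-C5 is 1.63 Å long (0.74), N4-C1 is 1.62 Å long (0.67). The point at 75% of that stretch is not the path's end: its energy stands 45.1 kcal/mol above the minimum at the product end of the path. The step as a whole has a reaction energy of 25.2 kcal/mol in electronic energy between the minima at the two ends of the path at B3LYP-D3(BJ)/def2-SVP in the gas phase. On the same geometries the more reliable ωB97M-V/def2-TZVP gives this step a reaction energy of +17.7 kcal/mol.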